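`[CH2:2]=[O+:4][O-:9].CN(C)C(=O)[C:5](C)=[CH2:8]>>CN(C)C(=O)[C:5]1(C)[CH2:2][O:4][O:9][CH2:8]1`

`[CH2:2]=[O+:4][O-:9].CC(=O)[C:5](C)=[CH2:8]>>CC(=O)[C:5]1(C)[CH2:2][O:4][O:9][CH2:8]1`

Taken from left to right as drawn, the one reaction is a 1,3-dipolar cycloaddition of a carbonyl oxide to an alkene and so is the other.

Both reactions have the same partner on the left-hand side: a carbonyl oxide, with its methylene carbon C2, its middle oxygen O4 carrying the plus charge and its end oxygen O9 carrying the minus charge. The other partner in each is an alkene, with a methylene end, C8, double-bonded to C5, and C5 also carries a methyl group. The right-hand side of each reaction is one molecule, a saturated five-membered ring made of three carbons and two neighbouring oxygens. Reading the drawing round, the ring runs C5, C2, O4, O9, C8 and back to C5. The new bonds are C2-C5 and O9-C8, the same pair in both reactions. C2-O4 drops to a single bond, C5-C8 drops to a single bond, and the charges on O4 and O9 are gone. The one change between the members is the group on C5. In the dimethylcarbamoyl member it is a carbonyl carbon carrying a dimethylamino nitrogen; in the acetyl member it is a carbonyl carbon carrying a methyl group. Either way, that carbonyl carbon is bonded straight to C5, an atom whose bonds change, on the left-hand side and on the right-hand side alike.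

A reaction energy is, for both members, the difference between the separate, relaxed molecules of the two sides, left-hand side subtracted from right-hand side; the same structures, those optimised in the gas phase, are used in both media; reaction energies are ranked with their signs, the more negative being the lower, and not ranked at 1.0 kcal/mol or less apart; the four reaction energies are electronic energies, computed at B3LYP-D3(BJ)/def2-SVP.

In the gas phase, -64.0 kcal/mol is computed as the reaction energy of the dimethylcarbamoyl member, -62.8 kcal/mol as that of the acetyl member: the dimethylcarbamoyl member is lower in reaction energy by 1.2 kcal/mol.

The dimethylcarbamoyl member's reaction energy in a conductor-like polarizable continuum model of toluene amounts to -61.3 kcal/mol, the acetyl member's to -60.6 kcal/mol; neither is named as the lower, since 0.7 kcal/mol is too close to call.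

The difference, the acetyl member's reaction energy less the dimethylcarbamoyl member's, is itself a reaction energy: that of a formal exchange, the acetyl member's reaction run forwards and the dimethylcarbamoyl member's run backwards.

From the gas phase to the conductor-like model of toluene, +2.7 kcal/mol is the shift of the dimethylcarbamoyl member's reaction energy and +2.2 kcal/mol that of the acetyl member's: the difference goes from +1.2 kcal/mol to +0.7 kcal/mol, a change of 0.5 kcal/mol.

For this class the count runs over 196 pairs, which draw on 175 reactions: this change of medium shifts a reaction energy by 2.3 kcal/mol and the difference within a pair by 0.3 kcal/mol, median sizes; in eight pairs out of ten the difference changes by at most 0.6 kcal/mol; for the 136 pairs that can be ranked in the gas phase, the ranking in the conductor-like model of toluene is the same in 130, reversed in none and too close to call in 6; that count includes this pair.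

If the pair is a new one of this class, no correction is applied: the difference in the gas phase is taken over in the conductor-like model of toluene, and eight times out of ten that misses by 0.6 kcal/mol or less; in 130 of the 136 ranked pairs the lower member stays the same; the 0.3 kcal/mol of a difference compares with 2.3 kcal/mol for a reaction energy on its own: at least double; agreement between the two settings is counted; the accuracy of the continuum model is a separate matter.

In this pair the difference changes by 0.5 kcal/mol, within the rule's 0.6 kcal/mol; the dimethylcarbamoyl member lies lower in the gas phase, while in the conductor-like model of toluene no lower member can be named.

How often such an estimate holds was counted on some computed cases of the class; for further cases it may hold less often.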